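Student: When this nitrile oxide adds to the acrylate, where does the top of the barrier lie, and do the two new bonds close as a pair or in turn?

Tutor: Let us begin with what the drawings show. One partner is `Cl[C:2]#[N+:7][O-:1]`. It is a chain of three reacting atoms: C2 carries a chlorine atom and is drawn with a triple bond to N7, N7 bears a formal positive charge, and O1 at the end bears a formal negative charge. The other partner is `N#CCOC(=O)[CH:4]=[CH2:3]`. Its alkene has two unlike ends. C3 is a plain methylene end. C4 carries one hydrogen and the carbonyl carbon of an ester group, and the ester oxygen leads on through a methylene group to a cyano group.

Now look at the product, `N#CCOC(=O)[C@@H:4]1[C:2](Cl)=[N:7][O:1][CH2:3]1`. Two bonds form: C2-C4 is a new bond between the chlorine-bearing carbon and the ester-bearing carbon, and O1-C3 is a new bond between the oxygen and the methylene end. The drawn triple bond C2-N7 becomes a double bond, and C4-C3 drops to a single bond. The ring of the product has five members, and C4 has become a stereocentre within it. The formal charges on N7 and O1 are gone.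

That leaves your questions open, and we can sharpen them. How long are C2-C4 and O1-C3 at chosen places along the path, and what does the energy do there? Where is the transition state? How high is it?

Two conventions before we walk. On the energies, what follows is electronic energy at B3LYP-D3(BJ)/def2-SVP in the gas phase wherever nothing else is named, with each barrier counted from the complex of the two partners. On the measure of bonding, the bond orders are of Wiberg's kind, in the IAO basis.

Start on the reactant side of the summit and look at the two gaps that have to close, carbon to carbon and oxygen to carbon. In the calculation, at 26% of the stretch of the path in which the bonds change the electronic energy at B3LYP-D3(BJ)/def2-SVP in the gas phase is 8.9 kcal/mol above the complex of the two partners, with C2-C4 at 2.43 Å (bond order 0.15), O1-C3 at 2.32 Å (0.18).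

Where is the top from here? According to the computed path, the transition state lies at 35% of the stretch of the path in which the bonds change. For the height of that top the path has a barrier in electronic energy above the complex of the two partners at B3LYP-D3(BJ)/def2-SVP in the gas phase that comes to 9.6 kcal/mol. A second treatment of the same geometries yields a barrier in electronic energy above the complex of the two partners at ωB97M-V/def2-TZVP//B3LYP-D3(BJ)/def2-SVP in the gas phase that comes to 12.2 kcal/mol.

Next, go over the summit to the product side and look at the same two contacts again, side by side, and at the sign of the energy. There, at 73% of the stretch of the path in which the bonds change the electronic energy at B3LYP-D3(BJ)/def2-SVP in the gas phase is 7.7 kcal/mol below the complex of the two partners, with C2-C4 at 1.88 Å (bond order 0.70), O1-C3 at 1.85 Å (0.68).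

Set the two places next to each other yourself, reading each contact's length and bond order in turn; that is the best practice for your remaining question. Do the two new bonds close as a pair or in turn? The analysis of the whole path settles it: along the path O1-C3 and C2-C4 change together.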